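The reactant side holds two molecules. The alkyne `[CH:7]#[C:3]C(C)(C)CC` ends in a terminal carbon, C7, which carries one hydrogen; its inner alkyne carbon, C3, is attached to a quaternary carbon bearing two methyl groups and an ethyl group. The second molecule, `Cl[B:1](Cl)[Cl:9]`, is boron trichloride: a boron atom, B1, with three chlorine atoms, one of them labelled Cl9. The product side holds a single molecule, the chloroalkene `CCC(C)(C)/C(Cl)=C/B(Cl)Cl`, which also bears a dichloroboryl group. With labels on the reacting atoms, the step reads `CCC(C)(C)[C:3]#[CH:7].Cl[B:1](Cl)[Cl:9]>>CCC(C)(C)/[C:3](=[CH:7]/[B:1](Cl)Cl)[Cl:9]`. The step drawn here, read from left to right, is a haloboration of an alkyne, boron and the halogen adding to one side over four centres. Every atom of both reactants is present in the product. Two bonds are new on the product side: C7-B1 places boron on the terminal carbon, the one with the hydrogen, and C3-Cl9 places chlorine on the inner carbon, next to the quaternary centre. One bond is gone: B1-Cl9, the link between boron and the chlorine atom that changes partner. The C7-C3 triple bond of the alkyne drops to a double bond in the product. Across that double bond, as drawn, B1 and Cl9 stand cis to each other, and the quaternary carbon stands trans to B1. No atom on either side carries a formal charge. Both reaction energies are taken between the separate, relaxed molecules of the two sides, the reactant side's energy being taken off the product side's; in this class two molecules become one; the geometries, the harmonic frequencies and the energies all come from one level, B3LYP-D3(BJ)/def2-SVP in the gas phase. This step has an electronic reaction energy of -23.4 kcal/mol; with zero-point energy it stands at -20.5 kcal/mol: a correction of +2.9 kcal/mol. Joining two molecules into one turns part of their free motion into vibrations; each vibration holds zero-point energy even at absolute zero, and the product side carries more of that energy. Whatever the class, over 22,029 computed steps in which two molecules become one, the largest with 28 non-hydrogen atoms, the median correction is +4.5 kcal/mol, four in five from +3.4 kcal/mol to +5.6 kcal/mol; without a class to go by, the estimate is the electronic reaction energy plus 4.5 kcal/mol, give or take 1.1 kcal/mol. That count is mostly of cycloadditions, though, and a whole class of any kind can lie outside its margin. The 62 steps counted for this class have their median correction at +2.7 kcal/mol, and four in five of the corrections lie between +2.4 kcal/mol and +3.1 kcal/mol; this step lies inside that range. The finer rule puts the reaction energy with zero-point energy of a further step of the class at its electronic reaction energy plus 2.7 kcal/mol, margin 0.4 kcal/mol, that range's farthest reach from its median; such a margin covers the correction alone and says nothing of how accurate either reaction energy is. For this step the count of molecules alone leads to -18.9 kcal/mol, the calculation to -20.5 kcal/mol: a gap of 1.6 kcal/mol, outside the count's margin of 1.1 kcal/mol. The class's rule, worked likewise: -23.4 kcal/mol plus 2.7 kcal/mol gives -20.7 kcal/mol, 0.2 kcal/mol from the computed -20.5 kcal/mol, inside the class's margin of 0.4 kcal/mol; of the two the class's rule lands nearer.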